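`[H]/N=[CH:3]/[N:4](C)C[CH:7]=[C:1]=C`

Which bonds among C3-C1, N4-C7, N4-C3 and C7-C1 have to be made, broken or reduced in order in `[H]/N=[CH:3]/[N:4](C)C[CH:7]=[C:1]=C>>[H]/N=[CH:3]/[C:1](=C)[C@@H:7]1C[N:4]1C`?

What changes in this step is this: a carbon-carbon bond forms, a carbon-nitrogen bond forms, a carbon-nitrogen bond breaks and a carbon-carbon double bond becomes a single bond; the class of this step holds steps that start from one molecule, taken from two public data sets and computed anew, that share one pattern of such changes with it. In the steps of one class the same bonds change and the same ones share an atom; the members have at most 10 non-hydrogen atoms.

The reactant is an open-chain formamidine that carries an allene. C3 bears one hydrogen, a double bond to a nitrogen with its own hydrogen, and a single bond to N4. N4 bears a methyl group and a methylene carbon, and that methylene links it to C7. C7 bears one hydrogen and is doubly bonded to C1, the central carbon of the allene, whose other double bond goes to a terminal methylene. In the reactant C1 and C3 stand four bonds apart along the chain through C7, the methylene and N4, and N4 and C7 are joined through the methylene carbon. C3-C1 forms, N4-C7 forms and N4-C3 breaks, and C7-C1 drops to a single bond. At the saddle point the reacting atoms C3, N4, C7 and C1 form a ring of four atoms. The product has a new three-membered ring, an aziridine, made of N4, C7 and the methylene carbon. N4 bears the methyl group in that ring, and C7, a stereocentre as drawn, bears one hydrogen and C1. C1 now bears C3 with its imine group and a double bond to the terminal methylene.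

Geometries from B3LYP-D3(BJ)/def2-SVP; on them electronic energies in the gas phase, barriers from the minimum at the reactant end of the path. This step's barrier reads 74.7 kcal/mol at M06-2X/def2-TZVP and 73.7 kcal/mol at ωB97M-V/def2-TZVP, a move by -1.0 kcal/mol. The class's own record, 182 steps computed alike: a median move of -1.1 kcal/mol, eight of ten from -2.2 kcal/mol to -0.2 kcal/mol: this step lies inside that span. For a next step of this class computed alike, add the class's median to its barrier at M06-2X/def2-TZVP and allow 1.1 kcal/mol either way for the barrier at ωB97M-V/def2-TZVP: in the class itself that held for eight of ten or more of the steps. For this step the sum of 74.7 kcal/mol and the median is 73.6 kcal/mol; the barrier at ωB97M-V/def2-TZVP is 73.7 kcal/mol, 0.1 kcal/mol away, within the allowance; without the median the distance is 1.0 kcal/mol. This step belongs to the 182 steps counted.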